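`O=[C:7]([N:5]=[N+:9]=[N-:2])[C:8]1(c2ccccc2Cl)CC1`

Start with the groups. The carbonyl carbon C7 carries an oxygen and the azide chain, which is bonded through N5 and runs on to N9 and N2, and C7 is also bonded to C8. C8 is a quaternary carbon: it belongs to a cyclopropane and also bears a chlorophenyl group. The cyclopropane ring has three carbons, and the two that carry no substituent are plain methylene groups. The chlorine stands on the ring position next to the point where the benzene ring joins the cyclopropane. In the azide chain as drawn, N9 has the formal plus charge and N2 the formal minus charge.

This is the Curtius rearrangement of an acyl azide to an isocyanate: `O=[C:7]([N:5]=[N+:9]=[N-:2])[C:8]1(c2ccccc2Cl)CC1>>[N:2]#[N:9].O=[C:7]=[N:5][C:8]1(c2ccccc2Cl)CC1`. Reading across the arrow, the azide chain is cut between N5 and N9. N9 and N2 leave as a molecule of dinitrogen, `N#N`, and N5 remains on the carbonyl carbon. The C8-C7 bond breaks and the C8-N5 bond forms in the same step, and C7-N5 rises to a double bond, which gives the isocyanate `O=[C:7]=[N:5][C:8]1(c2ccccc2Cl)CC1`. C8 has four neighbours on both sides of the arrow, and one of them is swapped: C7 goes out and N5 comes in. The chlorine and the cyclopropane keep all their bonds. What does it cost to reach the saddle point where these bonds change?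

Each number in a solvent rests on single points at the gas-phase geometries, in electronic energy at B3LYP-D3(BJ)/def2-SVP, and is set against the gas phase; the barrier is counted from the minimum at the reactant end of the path; up to 0.5 kcal/mol counts as about the same. The calculation finds a barrier of 38.6 kcal/mol in the gas phase for this step. The isocyanate carbon C7 is drawn with two double bonds, one to the oxygen and one to N5. Acetonitrile lowers the barrier by 0.8 kcal/mol in the conductor-like model and lowers it by 0.2 kcal/mol in SMD: the second counts as about the same as in the gas phase. The carbonyl oxygen stays on C7 on both sides of the arrow. Toluene lowers the barrier by 0.5 kcal/mol in the conductor-like model and leaves it unchanged to the tenth of a kcal/mol in SMD: both count as about the same as in the gas phase. The aryl group likewise stays on C8 on both sides of the arrow. In the conductor-like model the barrier comes out about the same in acetonitrile and in toluene: 0.3 kcal/mol apart. Charges are IAO charges. The labelled atoms are the carbonyl carbon C7, the ring carbon C8 and the azide nitrogens N5, N9 and N2, and at them C8-C7 and N5-N9 break, C8-N5 forms, C7-N5 rises to a double bond and N9-N2 ends as the triple bond of dinitrogen. The labelled atoms bear 0.43 e less charge, whatever its sign, at the transition state than at the reactant end of the path. In every 100 steps computed alike whose labelled atoms bear over 0.10 e less charge, signs aside, at the transition state, acetonitrile in the conductor-like model lowers the barrier in 31, raises it in 32 and leaves it about the same in 37: this step belongs to the 31 with the lower barrier; in SMD acetonitrile leaves this step's barrier about the same. B3LYP-D3(BJ)/def2-SVP puts this step's gas-phase barrier too high: on the same geometries ωB97M-V/def2-TZVP gives 31.0 kcal/mol.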